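Which bonds have to be made and broken in `CC(=O)[N-:8][N+:6](C)=[CH2:9].C[CH:2]=[CH2:1]>>CC(=O)[N:8]1[N:6](C)[CH2:9][C@@H:2](C)[CH2:1]1`, and what is each molecule in it?

The step drawn here, read from left to right, is a 1,3-dipolar cycloaddition of an azomethine imine to an alkene.

Let us take the new bonds to begin with: there are two, C9-C2 and N8-C1, and each joins an atom of one reactant to an atom of the other. The C9-N6 double bond drops to a single bond, and the C2-C1 double bond drops to a single bond. No bond breaks outright in the drawing.

Now the molecules. On the left, the dipole is neutral overall but has two formal charges, positive on N6 and negative on N8. N6 bears a methyl group and is double-bonded to C9, a methylene carbon. N8 bears an acetyl group. Its partner is propene: C1 is the methylene end, and C2 bears a methyl group and one hydrogen.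

On the right stands one molecule with no formal charges. It has a five-membered ring of two nitrogen atoms and three carbon atoms. C2, the ring carbon with the methyl group, lies between C9 and C1, and it is a stereocentre, with the configuration as drawn.

A reaction energy is the difference between the separate, relaxed molecules of the two sides; both levels are run on one set of geometries, from B3LYP-D3(BJ)/def2-SVP; the comparison is of electronic energies in the gas phase. At B3LYP/def2-SVP this step's reaction energy is -39.8 kcal/mol; at B3LYP-D3(BJ)/def2-SVP it is -47.2 kcal/mol, a shift of -7.4 kcal/mol. Among the 238 steps counted for this class, the shift has its median at -8.8 kcal/mol; -10.7 kcal/mol to -7.3 kcal/mol holds eight of ten; among those counted, this step lies inside that span. For a further step in this class, the class's rule gives its reaction energy at B3LYP-D3(BJ)/def2-SVP as the one at B3LYP/def2-SVP less 8.8 kcal/mol, allowing 1.9 kcal/mol, that span's farthest reach from its median; it is the shift's spread that the margin measures: how near either level comes to the true value is another matter. On this step: -39.8 kcal/mol less 8.8 kcal/mol gives -48.6 kcal/mol; the value computed at B3LYP-D3(BJ)/def2-SVP is -47.2 kcal/mol, 1.4 kcal/mol away, inside the margin.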